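I start with the drawing: `C=CC[N:7]=[N+:8]=[N-:9].C[C:6](CO)=[CH2:1]>>C=CC[N:7]1[N:8]=[N:9][CH2:1][C@:6]1(C)CO`. N7 carries the allyl group. C6 carries a methyl group and a hydroxymethyl group. C1 is a bare methylene end. N7-C6 forms and N9-C1 forms. C6-C1 drops to a single bond, and so does N7-N8. A ring of five atoms closes: N7, N8, N9, C1 and C6. I commit to that reading.

The step drawn here, read from left to right, is a 1,3-dipolar cycloaddition of an azide to an alkene.

Now I set down what a forecaster expected from these structures. The forecaster judged that the alkene carried neither a strong donor nor an acceptor. It expected no electronic activation. It expected the methyl and hydroxymethyl groups to push the barrier up a bit. The forecaster reasoned that two sigma bonds would replace two pi bonds. It judged one of those pi bonds to be weak. The forecaster expected a moderately strong downhill step. It thought the quaternary centre and the new ring would eat into that gain.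

I need a scale now. What follows is electronic energy at ωB97M-V/def2-TZVP on geometries from B3LYP-D3(BJ)/def2-SVP in the gas phase, with each barrier counted from the separated molecules, wherever nothing else is named. The climb comes to a barrier of 20.1 kcal/mol above the separated molecules, in electronic energy at ωB97M-V/def2-TZVP//B3LYP-D3(BJ)/def2-SVP in the gas phase. The blind forecast of 25.0 kcal/mol for the barrier in electronic energy above the separated molecules at ωB97M-V/def2-TZVP//B3LYP-D3(BJ)/def2-SVP in the gas phase lies 4.9 kcal/mol over the calculated value.

I keep the same saddle point and change the kind of energy. First I take zero-point energy into the count. That leaves a barrier of 21.0 kcal/mol above the separated molecules, in electronic energy with zero-point energy at ωB97M-V/def2-TZVP//B3LYP-D3(BJ)/def2-SVP in the gas phase. Enthalpy is my next stop, and there I find a barrier of 20.4 kcal/mol above the separated molecules, in enthalpy at ωB97M-V/def2-TZVP//B3LYP-D3(BJ)/def2-SVP in the gas phase. Then comes free energy. The harmonic form gives a barrier of 34.1 kcal/mol above the separated molecules, in free energy (harmonic, 1 atm) at ωB97M-V/def2-TZVP//B3LYP-D3(BJ)/def2-SVP in the gas phase.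

The treatment after Grimme gives each vibration an entropy between that of a harmonic oscillator and that of a free rotor, closer to the rotor the softer the vibration, and it keeps zero-point energy and enthalpy harmonic. With it I get a barrier of 34.6 kcal/mol above the separated molecules, in free energy (low modes after Grimme, 1 atm) at ωB97M-V/def2-TZVP//B3LYP-D3(BJ)/def2-SVP in the gas phase.

Now the standard state. The harmonic form stands at a barrier of 32.2 kcal/mol above the separated molecules, in free energy (harmonic, 1 M) at ωB97M-V/def2-TZVP//B3LYP-D3(BJ)/def2-SVP in the gas phase. The treatment after Grimme stands at a barrier of 32.7 kcal/mol above the separated molecules, in free energy (low modes after Grimme, 1 M) at ωB97M-V/def2-TZVP//B3LYP-D3(BJ)/def2-SVP in the gas phase.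

Next I move the zero. Up to here I counted from the separated molecules. The two partners also form a complex at the reactant end of the path. From that complex I read a barrier of 23.1 kcal/mol above the complex of the two partners, in electronic energy at ωB97M-V/def2-TZVP//B3LYP-D3(BJ)/def2-SVP in the gas phase. The same zero gives a barrier of 26.2 kcal/mol above the complex of the two partners, in free energy (harmonic, 1 M) at ωB97M-V/def2-TZVP//B3LYP-D3(BJ)/def2-SVP in the gas phase.

How far apart do the two zeros lie? Counted from the complex of the two partners the barrier in electronic energy at B3LYP-D3(BJ)/def2-SVP in the gas phase is 5.3 kcal/mol higher than counted from the separated molecules. The depth of the complex is no sharp number here: in a double-zeta basis close partners borrow each other's basis functions, and that lowers both the complex and the transition state by a few kcal/mol against the separated molecules.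

Where does the step lead? I reach a reaction energy that comes to -23.2 kcal/mol between the minima at the two ends of the path, in electronic energy at B3LYP-D3(BJ)/def2-SVP in the gas phase. I also find a reaction energy that comes to -26.5 kcal/mol between the minima at the two ends of the path, in electronic energy at ωB97M-V/def2-TZVP//B3LYP-D3(BJ)/def2-SVP in the gas phase. The calculation adds a reaction energy that comes to -33.3 kcal/mol between the separate, relaxed molecules of the two sides, in electronic energy at ωB97M-V/def2-TZVP//B3LYP-D3(BJ)/def2-SVP in the gas phase. The blind forecast of -30.0 kcal/mol for the reaction energy in electronic energy between the separate, relaxed molecules of the two sides at ωB97M-V/def2-TZVP//B3LYP-D3(BJ)/def2-SVP in the gas phase lies 3.3 kcal/mol over the calculated value.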